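The reaction `[CH:1]#[N+:7][NH-:2].COC[C:5]#[CH:9]>>COC[c:5]1[nH:2][n:7][cH:1][cH:9]1` places hydrogen alone on the reacting atoms of one molecule and a substituent on the other: C1 and N2 of the nitrile imine each bear one hydrogen, C9 of the alkyne bears one hydrogen, and C5 of the alkyne bears a methoxymethyl group. As drawn, from left to right, this step is a 1,3-dipolar cycloaddition of a nitrile imine to an alkyne.

The nitrile imine is an unbranched chain of three heavy atoms, with N7 in the middle. As drawn, C1 is triply bonded to N7, N7 carries a formal positive charge, and N2 carries a formal negative charge. N7 itself bears neither hydrogen nor substituent. The alkyne is a terminal one: C9 is its end carbon, and C5 is the inner carbon of the triple bond. Beyond C5 stands a methylene carbon, joined to an ether oxygen, which in turn holds a methyl group; none of these atoms is a reacting atom, and this chain stays unchanged in the product as drawn.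

Two bonds form, and each joins an end of the nitrile imine to an end of the alkyne. C1-C9 forms between the carbon of the nitrile imine and the terminal carbon of the alkyne. N2-C5 forms between the hydrogen-bearing nitrogen and the substituted alkyne carbon. C1-N7 and C9-C5, triple bonds as drawn on the left, both lie in the ring on the right. N7-N2 links the two nitrogens on both sides of the arrow. The reacting atoms C1, N7, N2, C5 and C9 form a ring of five atoms at the saddle point.

New in the product is a pyrazole ring closed by C1-C9 and N2-C5, with the methoxymethyl group on C5, one hydrogen each on N2, C1 and C9, and none on N7.

The geometries come from B3LYP-D3(BJ)/def2-SVP; the barriers, electronic energies in the gas phase, count from the separated molecules. +2.1 kcal/mol: by so much this step's barrier moves from B3LYP-D3(BJ)/def2-SVP, 4.4 kcal/mol, to B3LYP-D3(BJ)/def2-TZVP, 6.5 kcal/mol. The 103 steps of its class computed alike show +2.5 kcal/mol in the median for that change, eight of ten between +2.0 kcal/mol and +3.6 kcal/mol: this step lies inside that span. A next step of this class computed alike: its barrier at B3LYP-D3(BJ)/def2-SVP plus the class's median, give or take 1.1 kcal/mol, is what to expect at B3LYP-D3(BJ)/def2-TZVP: it held in eight of ten or more of these steps. For this step the sum is 6.9 kcal/mol and the barrier at B3LYP-D3(BJ)/def2-TZVP 6.5 kcal/mol: 0.4 kcal/mol apart, within the allowance.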